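`COC(OC)c1cccc[c:1]1[O:3][C:7](C)=[S:4]`

C1-S4 has to form and C1-O3 has to break; those are the two bonds the drawing demands: `COC(OC)c1cccc[c:1]1[O:3][C:7](C)=[S:4]>>COC(OC)c1cccc[c:1]1[S:4][C:7](C)=[O:3]`. As drawn, from left to right, this step is a 1,3 shift of an aryl group from oxygen to sulfur in O-aryl thiono compounds. Take nothing in that on trust, and read the atoms one at a time. On the left, C1 is a carbon of a benzene ring, O3 joins that ring carbon to C7, and C7 carries a methyl group and a double bond to S4. The neighbouring ring carbon bears the dimethoxymethyl group, and no bond of that group changes as drawn. On the right, S4 stands between C1 and C7, and C7 still carries its methyl group and now has a double bond to O3. So the drawing also asks for a change at C7: C7-S4 drops to a single bond and O3-C7 rises to a double bond. C7 is bonded to O3 and to S4 on both sides of the arrow; the ring carbon C1 is the atom that changes partner. The drawing gives the connections and leaves the energies open.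

Terms come before numbers: here the level is B3LYP-D3(BJ)/def2-SVP in the gas phase, energies are told in electronic energy and a barrier is measured from the minimum at the reactant end of the path, save where something else is named. Likewise, bond orders are Wiberg bond orders in the IAO basis.

The atoms to check are S4, which has to reach C1, and O3, which has to leave it. How far does S4 stand from C1 near the start of the stretch in which the bonds change, and what does C1-O3 measure there? 3% of the way along the stretch of the path in which the bonds change, the electronic energy at B3LYP-D3(BJ)/def2-SVP in the gas phase lies 16.0 kcal/mol above the minimum at the reactant end of the path; C1-S4 measures 2.60 Å (bond order 0.07), C1-O3 measures 1.46 Å (0.90).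

Now the saddle point, with C1 as the atom to watch. Where does the transition state lie? The transition state lies at 50% of the stretch of the path in which the bonds change. How far have C1-S4 and C1-O3 come in bond order at that point? The two forming and breaking bonds have made 54% of their change in bond order at the transition state, on average: by that measure (under 40% early, over 60% late) it is central; where it lies on the way, in per cent of the stretch, is another measure. How high does it stand, and what does a second level say? The calculation gives a 40.4 kcal/mol barrier at B3LYP-D3(BJ)/def2-SVP in the gas phase, in electronic energy, above the minimum at the reactant end of the path. Beside it stands a 42.6 kcal/mol barrier at ωB97M-V/def2-TZVP//B3LYP-D3(BJ)/def2-SVP in the gas phase, in electronic energy, above the minimum at the reactant end of the path. The path runs in one stage.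

On the far side of the saddle, what do C1-S4 and C1-O3 measure? 77% of the way along the stretch of the path in which the bonds change, the electronic energy at B3LYP-D3(BJ)/def2-SVP in the gas phase lies 28.9 kcal/mol above the minimum at the reactant end of the path; C1-S4 measures 2.14 Å (bond order 0.85), C1-O3 measures 2.12 Å (0.12). The point at 77% of that stretch is not the path's end: its energy stands 40.5 kcal/mol above the minimum at the product end of the path. The calculation finds a reaction energy of -11.6 kcal/mol at B3LYP-D3(BJ)/def2-SVP in the gas phase, in electronic energy, between the minima at the two ends of the path.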